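`Clc1cccc([C@H:4]2[CH2:7][C@H:1]3[CH:8]=[CH:9][C@@H:2]2[CH:10]=[CH:5]3)c1>>Clc1cccc([CH:4]=[CH2:7])c1.[cH:1]1[cH:8][cH:9][cH:2][cH:10][cH:5]1`

`O=C(C(F)(F)F)[C@@H:4]1[CH2:7][C@@H:1]2[CH:8]=[CH:9][C@H:2]1[CH:10]=[CH:5]2>>O=C(C(F)(F)F)[CH:4]=[CH2:7].[cH:1]1[cH:8][cH:9][cH:2][cH:10][cH:5]1`

The two reactions drawn here belong to one class: read from left to right, each is a retro-Diels-Alder loss of an alkene from a bicyclooctadiene to an arene.

Single change between the two structures: the group on C4. The 3-chlorophenyl member has a 3-chlorophenyl ring there, joined through the ring carbon meta to the chlorine. The trifluoroacetyl member has a trifluoroacetyl group there, with its carbonyl carbon bonded straight to C4 and a trifluoromethyl group as the carbonyl's other substituent. Note to self: in both members the group sits directly on a reacting atom, C4 being one end of a bond that breaks.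

The rest of the skeleton is identical. Each reactant is a bicyclooctadiene with bridgeheads C1 and C2, and three bridges run between them. C8-C9 is drawn double, with C8 on C1 and C9 on C2. C10-C5 is drawn double, with C5 on C1 and C10 on C2. C4-C7 is drawn single, with C7 a methylene carbon on C1 and C4 on C2.

Bonds, the same for both members: C1-C7 and C2-C4 break, and no new bond joins atoms that were apart. The saturated bridge leaves as the alkene: C4-C7 rises to a double bond, with C7 as the methylene end and C4 as the end that keeps the group. C1, C8, C9, C2, C10 and C5 stay linked in their ring and end up as benzene, the same product for both members. The other product carries the changed group: for the 3-chlorophenyl member, a vinyl group on the chlorinated ring; for the trifluoroacetyl member, a vinyl group on the carbonyl carbon of the trifluoroacetyl group.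

Either member's barrier starts from the reactant at its lowest located minimum; the energies in both media rest on the geometries optimised in the gas phase; the barriers are given in electronic energy, all of them at B3LYP-D3(BJ)/def2-SVP; gaps of 1.0 kcal/mol or less are left uncalled.

The 3-chlorophenyl member comes to a barrier of 23.6 kcal/mol in the gas phase, the trifluoroacetyl member to one of 18.2 kcal/mol, a gap of 5.4 kcal/mol with the trifluoroacetyl member as the lower.

The 3-chlorophenyl member's barrier stands at 22.8 kcal/mol and the trifluoroacetyl member's at 16.2 kcal/mol in a conductor-like polarizable continuum model of acetonitrile; the trifluoroacetyl member's is the lower by 6.6 kcal/mol.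

The barriers move by -0.8 kcal/mol for the 3-chlorophenyl member and by -2.0 kcal/mol for the trifluoroacetyl member between the gas phase and the conductor-like model of acetonitrile; the gap, the trifluoroacetyl member's barrier less the 3-chlorophenyl member's, goes from -5.4 kcal/mol to -6.6 kcal/mol: a move of 1.2 kcal/mol.

Among 130 counted pairs that 110 reactions of the class form, by size, the median move is 0.6 kcal/mol for a barrier and 0.3 kcal/mol for a gap, and eight gaps of ten move by 0.8 kcal/mol or less; 61 of the pairs have a gap that is called in the gas phase: in the conductor-like model of acetonitrile the order is kept in 59 of these, turned round in none and too close to call in 2; this pair is one of those counted.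

As for a further pair of this class, carry the gap over from the gas phase to the conductor-like model of acetonitrile unchanged and allow 0.8 kcal/mol, which covers eight cases of ten; the barriers themselves move at least twice as far: 0.6 kcal/mol in the median against 0.3 kcal/mol; these numbers leave aside how near the continuum model comes to the truth.

For this pair the gap's move is 1.2 kcal/mol: beyond the 0.8 kcal/mol that covers eight cases of ten; the order of the two holds, with the trifluoroacetyl member the lower in the gas phase as in the conductor-like model of acetonitrile.

How often such an estimate holds was counted on some computed cases of the class; for further cases it may hold less often.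

With the geometries unchanged, a better level, ωB97M-V/def2-TZVP, gives gas-phase barriers of 31.8 kcal/mol for the 3-chlorophenyl member and 26.8 kcal/mol for the trifluoroacetyl member.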